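Look for the bonds to be made and broken, atom by atom, in this drawing: `C/[N+:7]([CH2-:1])=[CH:8]\C#N.COC(=O)[CH:2]=[CH2:5]>>COC(=O)[C@H:2]1[CH2:1][N:7](C)[C@@H:8](C#N)[CH2:5]1`. The step drawn here, read from left to right, is a 1,3-dipolar cycloaddition of an azomethine ylide to an alkene. What is new on the product side? C8-C5 forms and C1-C2 forms, and C5-C2 drops to a single bond. Is any bond gone? No pair of atoms is parted outright, but the double bond from the nitrogen to its cyano-bearing neighbour is a single bond in the product. Now, what are you starting from? The ylide has a formal plus charge on N7, which also carries a methyl group. C1 is a methylene end with a formal minus charge, and C8 carries one hydrogen and the cyano group. Its partner is methyl acrylate, in which C5 is a terminal methylene and C2 carries one hydrogen and the methoxycarbonyl group. And what do you end with? The product is a neutral pyrrolidine, a five-membered ring that runs N7, C1, C2, C5, C8 and back to N7. Both C2 and C8 are stereocentres there, each drawn with a defined configuration. The comparison is of electronic energies in the gas phase; only the level of the energy changes: the geometries are those of B3LYP-D3(BJ)/def2-SVP; reaction energies are differences between the separate, relaxed molecules of the two sides. From B3LYP/def2-SVP to B3LYP-D3(BJ)/def2-SVP this step's reaction energy goes from -48.2 kcal/mol to -56.8 kcal/mol; the shift is -8.6 kcal/mol. Among the 449 steps counted for this class, shifts run from -9.3 kcal/mol to -6.5 kcal/mol in eight cases of ten, with a median of -8.0 kcal/mol; this step, one of those counted, lies inside that span. On a further step of the class, the estimate of the reaction energy at B3LYP-D3(BJ)/def2-SVP is the value at B3LYP/def2-SVP less 8.0 kcal/mol; the margin is 1.5 kcal/mol (how far the span above reaches from its median); such a margin covers the move from one level to the other and says nothing of the error left at the second. For this step the rule yields -48.2 kcal/mol less 8.0 kcal/mol, that is -56.2 kcal/mol, against -56.8 kcal/mol at B3LYP-D3(BJ)/def2-SVP; the difference, 0.6 kcal/mol, is inside the margin.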